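Exam question: describe the step `N(/c1cc(c(C#N)cc1)C#N)=N\c1cc(-c2ccccc2)c[c:8]c1OC[CH:7]=[CH2:2]>>c1ccc(cc1)-c1c[c:8]2c(OC[CH:7][CH2:2]2)c(c1)/N=N/c1ccc(c(c1)C#N)C#N`.

How long is the forming bond C2-C8 in the transition state, and what does the step cost?

The change drawn is a closure of a six-membered ring by an aryl radical at an allyl group.

In the reactant, C8 is drawn as a ring carbon with no hydrogen, and it is the radical centre. Its neighbour on the ring carries the oxygen of the allyl ether chain, and the next ring carbon carries the azo group. The phenyl group stands two ring positions from C8. The chain runs from the oxygen through a methylene carbon to C7, which is joined by a double bond to the terminal carbon C2.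

The new bond is C2-C8, and C2-C7 turns into a single bond. The drawn product has its radical centre on C7, and nothing breaks. The new ring holds C8, the oxygen-bearing ring carbon, the oxygen, the methylene carbon, C7 and C2.

What do these bonds look like at the saddle point? The computed structure has C2-C8 of length 2.31 Å in the transition state, set beside C2-C8 measuring 1.51 Å at the product end of the path.

And the alkene bond? Its three structures show C2-C7 of length 1.32 Å at the path's reactant end, C2-C7 measuring 1.34 Å at the saddle and C2-C7 measuring 1.48 Å at the path's end.

The question of cost now calls for energies, and barriers start from the minimum on the reactant side, in gas-phase electronic energy. The energies and structures were computed with the neural network potential OrbMol v2.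

How high is the climb? The computation yields an 8.2 kcal/mol barrier. The barrier rests on a single initial conformer.

What is the energy balance of the whole step? The ring closure has a reaction energy of -37.7 kcal/mol between the path's two minima. The potential was built to copy ωB97M-V in def2-TZVPD.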